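I start with the frontier orbitals of the two molecules in this reaction: `N#CC[C:1]#[N+:5][S-:2].c1coc([CH:4]=[O:9])n1>>N#CC[C:1]1=[N:5][S:2][C@@H:4](c2ncco2)[O:9]1`. As drawn, from left to right, this step is a 1,3-dipolar cycloaddition of a nitrile sulfide to a carbonyl group. Partner A is `N#CC[C:1]#[N+:5][S-:2]`, which bears C1, S2 and N5, and partner B is `[O:9]=[CH:4]c1ncco1`, which bears C4 and O9. What follows is free energy (harmonic, 1 atm) at ωB97M-V/def2-TZVP on geometries from B3LYP-D3(BJ)/def2-SVP in the gas phase, with each barrier counted from the separated molecules, wherever nothing else is named. Partner A has the HOMO of partner A at -6.3 eV at B3LYP-D3(BJ)/def2-SVP and the LUMO of partner A at -1.1 eV at B3LYP-D3(BJ)/def2-SVP. Partner B has the HOMO of partner B at -7.5 eV at B3LYP-D3(BJ)/def2-SVP and the LUMO of partner B at -2.3 eV at B3LYP-D3(BJ)/def2-SVP. Which filled orbital faces which empty one across the pair? The gap from the HOMO of partner A to the LUMO of partner B at B3LYP-D3(BJ)/def2-SVP, 4.0 eV, is smaller than the gap from the HOMO of partner B to the LUMO of partner A at B3LYP-D3(BJ)/def2-SVP, 6.4 eV.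

Now to the drawing. Partner A is a short chain: a cyano group, a methylene carbon, then C1, which is triple-bonded to N5, and N5 carries S2. N5 bears the formal plus charge and S2 the formal minus. Partner B is an aldehyde: C4 carries one hydrogen, a double bond to O9 and an oxazole ring. Two bonds form, C1-O9 and S2-C4. The product, `N#CC[C:1]1=[N:5][S:2][C@@H:4](c2ncco2)[O:9]1`, holds a new five-membered ring. O9-C4 drops to a single bond. C1-N5 is drawn triple on the left and double on the right. The methylene carbon with its cyano group stays on C1, and the oxazole ring stays on C4.

How far has each new bond come at the transition state? The optimised structure, with a single imaginary frequency of 350i cm-1, has 1.93 Å for C1-O9 and 2.62 Å for S2-C4 at the transition state. The product end has C1-O9 measuring 1.37 Å at the product end of the path and S2-C4 measuring 1.89 Å. To put a figure on the progress, a definition is needed: by bond order is meant the Wiberg bond order in the IAO basis, by charge the IAO charge, at B3LYP-D3(BJ)/def2-SVP. The bond order of C1-O9 at the transition state, 0.32, and that of S2-C4, 0.32, are about the same. On average the two forming bonds stand at 32% of their change in bond order at the transition state, and this is an early transition state. The two drawn multiple bonds stand at a bond order of 2.24 for C1-N5 at the transition state and a bond order of 1.52 for O9-C4. The path runs in one stage, with a synchronicity of 0.96 at the transition state.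

Which partner gives electrons on the way there? Partner A has given up 0.13 e of charge at the transition state, and partner B has taken up 0.13 e of charge at the transition state.

What does it cost to bend each partner into shape? The electronic distortion energy of partner A at B3LYP-D3(BJ)/def2-SVP in the gas phase, 18.8 kcal/mol, is larger than that of partner B, 6.3 kcal/mol. Against that cost stands an electronic interaction energy of -29.3 kcal/mol between the two distorted partners at the transition state at B3LYP-D3(BJ)/def2-SVP in the gas phase.

How high is the climb for a chemist mixing these two molecules? The calculation puts it at a barrier that comes to 13.1 kcal/mol in free energy (harmonic, 1 atm) above the separated molecules at ωB97M-V/def2-TZVP//B3LYP-D3(BJ)/def2-SVP in the gas phase. And where does the step end? The two sides are separated by a reaction energy that comes to -29.8 kcal/mol in free energy (harmonic, 1 atm) between the separate, relaxed molecules of the two sides at ωB97M-V/def2-TZVP//B3LYP-D3(BJ)/def2-SVP in the gas phase.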